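How high is the barrier in this step, and where on its path does the transition state lie?

That is a good thing to ask, and we can take it one structure at a time. We begin at the reactant end of the path, with the two partners exactly as they are drawn: `C[Si:1]Br.C1CC1[SiH3:9]>>C[Si@H:1](Br)[SiH2:9]C1CC1`. The step drawn here, read from left to right, is an insertion of a silylene into the Si-H bond of a hydrosilane. The silylene in this step bears a bromine atom on its silicon.

Now read the left side atom by atom. Si1 carries a methyl group and the bromine atom, and those are its only two bonds. The second partner holds a ring of three carbon atoms. Si9 stands on that ring and carries H9 and two further hydrogens. On the right side, Si1 carries four groups: the methyl group, the bromine atom, Si9 and the former H9. Si9 keeps the ring and its two further hydrogens. Comparing the two sides gives the list of changes: Si1-Si9 forms, Si1-H9 forms and Si9-H9 breaks. H9 is bound to Si9 on the left and to Si1 on the right. The ring stays as drawn, as do the bonds to the methyl group and the bromine atom.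

Two conventions come in here. On the energies, unless something else is named, barriers are counted from the complex of the two partners and given in electronic energy, in the gas phase, at B3LYP-D3(BJ)/def2-SVP. On the bonds, the bond orders are of Wiberg's kind, in the IAO basis. The path has a single stage.

We can now walk along the path, keeping our eyes on the three atoms that carry the changes. Where do Si1, Si9 and H9 stand partway along the stretch? At 49% of the stretch of the path in which the bonds change, the electronic energy at B3LYP-D3(BJ)/def2-SVP in the gas phase is 11.6 kcal/mol above the complex of the two partners, with Si1-Si9 at 2.49 Å (bond order 0.50), Si1-H9 at 1.76 Å (0.47), Si9-H9 at 1.63 Å (0.49).

Where does the transition state lie? The transition state lies at 61% of the stretch of the path in which the bonds change.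

How high does it stand? The calculation gives a 12.6 kcal/mol barrier above the complex of the two partners, in electronic energy at B3LYP-D3(BJ)/def2-SVP in the gas phase. Beside it stands a 9.4 kcal/mol barrier above the complex of the two partners, in electronic energy at ωB97M-V/def2-TZVP//B3LYP-D3(BJ)/def2-SVP in the gas phase.

How far have the bond changes come at that saddle point? Judged by how far the bond changes have come at the transition state, 55% on average (under 40% early, over 60% late), the transition state is central; the per cent of the stretch says where it lies on the way, which is another measure.

Now stay with the same three atoms. Where do Si1, Si9 and H9 stand near the far end of the stretch? At 97% of the stretch of the path in which the bonds change, the electronic energy at B3LYP-D3(BJ)/def2-SVP in the gas phase is 0.5 kcal/mol above the complex of the two partners, with Si1-Si9 at 2.35 Å (bond order 0.91), Si1-H9 at 1.54 Å (0.87), Si9-H9 at 2.30 Å (0.05). The path goes on beyond the point at 97% of that stretch: the energy there is still 36.0 kcal/mol above the minimum at the product end of the path. This step has a -35.5 kcal/mol reaction energy between the minima at the two ends of the path, in electronic energy at B3LYP-D3(BJ)/def2-SVP in the gas phase.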